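`O=[C:2]=[CH:1]Br.O=[N+]([O-])c1cccc([CH:3]=[O:4])c1>>O=[N+]([O-])c1cccc([C@H:3]2[C@H:1](Br)[C:2](=O)[O:4]2)c1`

`O=[C:2]=[CH:1]Br.FC(F)[CH:3]=[O:4]>>O=[C:2]1[C@H:1](Br)[C@@H:3](C(F)F)[O:4]1`

The pair shown is made of two reactions of a single class: each time, from left to right as drawn, a [2+2] cycloaddition of a ketene with a carbonyl compound to a beta-lactone.

Single change between the two: the 3-nitrophenyl member has a 3-nitrophenyl group on C3, and the difluoromethyl member has a difluoromethyl group there. Left-hand side, both members: two separate molecules. One is bromoketene, with C1 carrying the bromine and one hydrogen, and C2 double-bonded to C1 and to its own oxygen. The other is an aldehyde, with C3 carrying one hydrogen and double-bonded to O4. Right-hand side, both members: one molecule, a beta-lactone. Its ring has four atoms. That ring runs C1, C2, O4, C3 and back to C1. New on the right are C1-C3 and C2-O4, so two bonds form. C1-C2 drops to a single bond, and C3-O4 drops to a single bond. Each of those atom pairs stays joined, so nothing breaks as drawn.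

Now the changed group. On both sides it sits directly on C3, an atom whose bonds change. On the left C3 is the aldehyde carbon; on the right it is a ring carbon bonded to C1 and O4. In the 3-nitrophenyl member, the atom bonded to C3 is a benzene ring carbon, and the nitro group stands further off, at the meta position of that benzene ring. In the difluoromethyl member, the atom bonded to C3 is the carbon carrying both fluorines.

What is compared throughout is the electronic reaction energy in the gas phase; two reaction energies within 1.0 kcal/mol of each other are too close to call; otherwise the more negative one is named as the lower; a reaction energy is, for both members, the difference between the separate, relaxed molecules of the two sides, left-hand side subtracted from right-hand side; the four numbers rest on the structures optimised at B3LYP-D3(BJ)/def2-SVP.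

At M06-2X/def2-TZVP the 3-nitrophenyl member shows a reaction energy of -31.4 kcal/mol, the difluoromethyl member one of -39.1 kcal/mol; the difluoromethyl member's reaction energy is the lower of the two, by 7.7 kcal/mol.

At ωB97M-V/def2-TZVP the reaction energy of the 3-nitrophenyl member is -33.2 kcal/mol and that of the difluoromethyl member -40.2 kcal/mol, so that the difluoromethyl member lies 7.0 kcal/mol lower.

The difference, the difluoromethyl member's reaction energy less the 3-nitrophenyl member's, is itself a reaction energy: that of a formal exchange, the difluoromethyl member's reaction run forwards and the 3-nitrophenyl member's run backwards.

The shifts from M06-2X/def2-TZVP to ωB97M-V/def2-TZVP are -1.8 kcal/mol (the 3-nitrophenyl member) and -1.1 kcal/mol (the difluoromethyl member); that takes the difference from -7.7 kcal/mol to -7.0 kcal/mol: a change of 0.7 kcal/mol.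

For this class the count runs over 461 pairs, which draw on 357 reactions: a pair's difference changes by a median of 0.3 kcal/mol, against 1.6 kcal/mol for a reaction energy alone, both as sizes; in eight pairs out of ten the change is 0.5 kcal/mol or less; a lower member can be named at M06-2X/def2-TZVP in 388 pairs: at ωB97M-V/def2-TZVP the same member is lower in 384, the other in none, and the call is too close in 4; this pair was itself counted for the class.

For a pair of the class that was not counted, the difference at M06-2X/def2-TZVP serves as the estimate at ωB97M-V/def2-TZVP, to within 0.5 kcal/mol eight times out of ten; the lower member stays the lower in 384 of 388 pairs that can be ranked; for a single reaction energy the median shift is 1.6 kcal/mol: at least twice a difference's 0.3 kcal/mol; the 0.5 kcal/mol reflects how the differences scatter, not how accurate either level is.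

The rule, applied to this pair, misses by 0.7 kcal/mol, outside the 0.5 kcal/mol allowed; the difluoromethyl member stays the lower member, at M06-2X/def2-TZVP and at ωB97M-V/def2-TZVP.

How often such an estimate holds was counted on some computed cases of the class; for further cases it may hold less often.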